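The forecaster saw two drawn structures, the list of bonds that change, and the name of the method. It saw no energy, no distance and no frequency. The reaction as drawn is `C[C@H]1[NH:6][C@H:9]1C#N>>C[C@H]1[NH2+:6][C-:9]1C#N`.

What do the structures say on their own? The starting molecule `C[C@H]1[NH:6][C@H:9]1C#N` is a ring of three atoms, two carbons and one nitrogen. One ring carbon bears a methyl group. The other ring carbon, C9, bears a cyano group and the hydrogen H9. N6 is the ring nitrogen, directly joined to C9. In the step the bond C9-H9 breaks. The bond N6-H9 forms. The ring itself stays closed, and the drawn product `C[C@H]1[NH2+:6][C-:9]1C#N` carries a formal positive charge on N6 and a formal negative charge on C9. The reacting atoms N6, H9 and C9 make a ring of three atoms at the transition state.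

How high should the barrier be? The forecaster reasoned that the cyano group would take up the electron pair left on the carbon. It thought that two opposite charges on neighbouring ring atoms would still be costly with no surroundings to steady them. The forecaster expected the product to lie high above the starting molecule, and it expected the barrier to exceed that gap. It also expected the passage of a hydrogen between two atoms already joined to each other to add a further cost.

Where on the path should the saddle point sit, and with which distances? The forecaster reasoned that a step with a high-lying product should have a late transition state. It therefore expected the bond from hydrogen to carbon to be strongly stretched, and it expected the bond from hydrogen to nitrogen to be already close to its final length. The forecaster pictured the hydrogen as poorly held by both partners.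

What geometry does the calculation give? For the two ends of the path the calculation gives C9-H9 at 1.10 Å at the reactant end of the path and N6-H9 at 1.02 Å at the product end of the path. At the saddle point the calculation finds 1.21 Å for N6-H9 and 1.35 Å for C9-H9 at the transition state. The vibration that carries the molecule over it appears as a single imaginary frequency of 1480i cm-1.

How far have the bonds changed there? A word on terms: by bond order is meant the Wiberg bond order in the IAO basis, by charge the IAO charge, at B3LYP-D3(BJ)/def2-SVP. The calculation gives N6-H9 with a bond order of 0.48 at the transition state and C9-H9 with a bond order of 0.40. As an overall measure, the two forming and breaking bonds have made 55% of their change in bond order on average. Over the whole course, along the path the bonds change in one stage.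

Where does the charge go? The calculation gives C9 with a charge of -0.08 e at the reactant end of the path and C9 with a charge of -0.22 e at the transition state. For the moving hydrogen it gives H9 with a charge of 0.17 e at the reactant end of the path and H9 with a charge of 0.28 e at the transition state.

How much energy does the step take? On the convention, energies are given in electronic energy at ωB97M-V/def2-TZVP//B3LYP-D3(BJ)/def2-SVP in the gas phase, unless something else is named, and a barrier is counted from the minimum at the reactant end of the path. The calculation gives a reaction energy of 40.7 kcal/mol in electronic energy between the minima at the two ends of the path at ωB97M-V/def2-TZVP//B3LYP-D3(BJ)/def2-SVP in the gas phase. For the climb, compared across three methods, the same saddle point gives a barrier in electronic energy above the minimum at the reactant end of the path in the gas phase of 61.7 kcal/mol at B3LYP-D3(BJ)/def2-SVP, 64.3 kcal/mol at M06-2X/def2-TZVP and 62.6 kcal/mol at ωB97M-V/def2-TZVP.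

Now the guesses, one at a time. On the height: the blind forecast of 60.0 kcal/mol for the barrier in electronic energy above the minimum at the reactant end of the path at ωB97M-V/def2-TZVP//B3LYP-D3(BJ)/def2-SVP in the gas phase came out 2.6 kcal/mol too low.

On the place of the saddle point along the path: the blind forecast that the transition state would be late does not hold: the saddle point is central.

On the distance from hydrogen to nitrogen: the blind forecast of 1.22 Å for N6-H9 at the transition state came out 0.01 Å too long, which counts as a hit.

On the distance from hydrogen to carbon: the forecast of 1.50 Å for C9-H9 came out 0.15 Å too long, which counts as a hit.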